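`C=[C:6]([CH:1]=O)[C:3](=O)[NH:4]N`

Four atoms carry the whole change at the saddle point: C1, C6, C3 and N4 close there into a ring of four reacting atoms. The drawn structures come before anything else. In `C=[C:6]([CH:1]=O)[C:3](=O)[NH:4]N` the carbon C6 holds three groups: a terminal methylene, the formyl carbon C1 and the amide carbonyl carbon C3, which in turn is bonded to the hydrazide nitrogen N4. The products are `C=[C:6]=[C:3]=O` and `N[NH:4][CH:1]=O`. What has to happen for that? N4-C1 forms, C6-C1 breaks and N4-C3 breaks. The formyl group passes from carbon to nitrogen. C3-C6 rises to a double bond.

What has to be known next is how high the climb to this ring is, and how far the answer depends on the level that is asked. A number means nothing until its convention is fixed: the level is B3LYP-D3(BJ)/def2-SVP in the gas phase and the energies are given in electronic energy, unless something else is named; a barrier is counted from the minimum at the reactant end of the path. The saddle point and the minima on both sides were optimised there, and every other level is a single point on those structures.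

How high is the climb, then? The calculation gives a barrier in electronic energy above the minimum at the reactant end of the path at B3LYP-D3(BJ)/def2-SVP in the gas phase that comes to 64.7 kcal/mol. Does that figure survive a change of level? For the same step the calculation gives a barrier in electronic energy above the minimum at the reactant end of the path at M06-2X/def2-TZVP//B3LYP-D3(BJ)/def2-SVP in the gas phase that comes to 65.5 kcal/mol. A third opinion is a barrier in electronic energy above the minimum at the reactant end of the path at ωB97M-V/def2-TZVP//B3LYP-D3(BJ)/def2-SVP in the gas phase that comes to 65.9 kcal/mol.

And where does the path end, relative to its start? At the geometry's own level the calculation gives a reaction energy of 36.6 kcal/mol in electronic energy between the minima at the two ends of the path at B3LYP-D3(BJ)/def2-SVP in the gas phase. Next comes a reaction energy of 36.5 kcal/mol in electronic energy between the minima at the two ends of the path at M06-2X/def2-TZVP//B3LYP-D3(BJ)/def2-SVP in the gas phase. The remaining level yields a reaction energy of 38.0 kcal/mol in electronic energy between the minima at the two ends of the path at ωB97M-V/def2-TZVP//B3LYP-D3(BJ)/def2-SVP in the gas phase.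

How much, then, does the barrier move against the geometry's own level? By the calculation, going from B3LYP-D3(BJ)/def2-SVP to M06-2X/def2-TZVP//B3LYP-D3(BJ)/def2-SVP, in electronic energy in the gas phase, moves the barrier, counted from the minimum at the reactant end of the path, by 0.8 kcal/mol, which counts as about the same. In the other case, going from B3LYP-D3(BJ)/def2-SVP to ωB97M-V/def2-TZVP//B3LYP-D3(BJ)/def2-SVP, in electronic energy in the gas phase, raises the barrier, counted from the minimum at the reactant end of the path, by 1.2 kcal/mol.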